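Acetic acid, `C[C:4](O)=[O:7]`, faces a carbon bearing both an amino group and a hydroxyl group, `C[CH2:1][C:9](C)(N)[OH:5]`. On the acid, C4 bears a methyl group and a hydroxyl group, and it is double-bonded to O7, the carbonyl oxygen. On the partner, C9 bears a methyl group, an amino group, the hydroxyl oxygen O5 with its hydrogen H5, and C1, the methylene carbon of an ethyl group; C9 carries no hydrogen of its own. Neither molecule is drawn with a formal charge. The step as drawn is `C[C:4](O)=[O:7].C[CH2:1][C:9](C)(N)[OH:5]>>C[C:9](N)=[O:5].C[C:4](O)([OH:7])[CH2:1]C`. A carbon-carbon bond forms, a hydrogen-oxygen bond forms, a carbon-carbon bond breaks, a hydrogen-oxygen bond breaks, a carbon-oxygen single bond becomes a double bond and a carbon-oxygen double bond becomes a single bond: this pattern the step shares with the other members of its class, steps that start from two molecules, all from a public data set, all recomputed alike. Membership goes by the changing bonds and by which of them share an atom, not by what else the molecules bear; the largest member has 10 non-hydrogen atoms. For a bench chemist this is an exchange of partners, with a carbon and a hydrogen both moving from one molecule to the other. The ethyl group changes hands through its methylene carbon: C9-C1 breaks and C1-C4 forms. H5 changes hands between two oxygens: O5-H5 breaks and H5-O7 forms. In the same step C9-O5 rises to a double bond and C4-O7 drops to a single bond. At the saddle point the reacting atoms form a ring of six atoms. One product is acetamide, `C[C:9](N)=[O:5]`, with C9 now a carbonyl carbon. The other is a geminal diol, `C[CH2:1][C:4](C)(O)[OH:7]`, whose C4 now bears the ethyl group and two hydroxyl groups, one of them O7 with the former H5. Geometries from B3LYP-D3(BJ)/def2-SVP; on them electronic energies in the gas phase, barriers from the separated molecules. The barrier of this step: 57.2 kcal/mol at B3LYP-D3(BJ)/def2-SVP; 70.3 kcal/mol at ωB97M-V/def2-TZVP; the move, +13.1 kcal/mol. The 119 steps of its class computed alike show +9.9 kcal/mol in the median for that change, eight of ten between +7.4 kcal/mol and +12.7 kcal/mol: this step lies over the upper end of that span. Add the class's median to a barrier at B3LYP-D3(BJ)/def2-SVP: in eight of ten or more of these steps the sum lay within 2.8 kcal/mol of the barrier at ωB97M-V/def2-TZVP; on a next step of the class allow for as much. Taken as it is, this step's barrier at B3LYP-D3(BJ)/def2-SVP misses the one at ωB97M-V/def2-TZVP by 13.1 kcal/mol; with the median added the sum reads 67.1 kcal/mol and misses by 3.2 kcal/mol: outside the allowance. This step belongs to the 119 steps counted.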